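I read the drawn structures first. The diazo partner is `COC(=O)[CH:8]=[N+:6]=[N-:1]`. The ester group sits on C8, and N1 is the terminal nitrogen. One alkyne is `c1ccc([C:5]#[CH:3])nc1`, with the 2-pyridyl group on C5 and a hydrogen on C3. The other is `C[C:5]#[CH:3]`, with a methyl group on C5 and again a hydrogen on C3. The step as drawn for the 2-pyridyl member is `COC(=O)[CH:8]=[N+:6]=[N-:1].c1ccc([C:5]#[CH:3])nc1>>COC(=O)[C@H:8]1[N:6]=[N:1][C:5](c2ccccn2)=[CH:3]1`. C8-C3 forms and N1-C5 forms, so a ring of five atoms closes. The one change sits on C5, an atom that takes a new bond. C3 stands next to it. The diazo partner is the same in both members.

What would the change do? The forecaster reasoned that the 2-pyridyl ring would conjugate with the triple bond and carry that conjugation into the forming N1-C5 bond. The forecaster thought the ring nitrogen would pull on C5 and make it a readier target for N1, a mistaken premise, since such an acceptor ring makes the far carbon, C3, the electrophilic one. The forecaster judged that a methyl group would do little for the transition state. It expected the 2-pyridyl member to have the lower barrier, and it also guessed at the size of the gap.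

The setting, unless another is named: electronic energy, ωB97M-V/def2-TZVP//B3LYP-D3(BJ)/def2-SVP, the gas phase, with a barrier measured from the separated molecules. On the direction of the effect, the blind forecast that the 2-pyridyl member would have the lower barrier holds: the barrier in electronic energy above the separated molecules at ωB97M-V/def2-TZVP//B3LYP-D3(BJ)/def2-SVP in the gas phase for the methyl member, 20.2 kcal/mol, is higher than that for the 2-pyridyl member, 18.0 kcal/mol. The blind forecast of 3.0 kcal/mol for the gap by which the 2-pyridyl member would lie below the other, both barriers taken in electronic energy above the separated molecules at ωB97M-V/def2-TZVP//B3LYP-D3(BJ)/def2-SVP in the gas phase, came out 0.8 kcal/mol too large, which counts as a hit. I write the effect of the change down once and commit to it. The barrier in electronic energy above the separated molecules at ωB97M-V/def2-TZVP//B3LYP-D3(BJ)/def2-SVP in the gas phase of the 2-pyridyl member lies 2.2 kcal/mol below that of the methyl member.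

Now I look inside each transition state. By bond order is meant the Wiberg bond order in the IAO basis, by charge the IAO charge, at B3LYP-D3(BJ)/def2-SVP. Where on the path does each one sit? The transition state is early in both members. The changed atom is C5. I ask about N1-C5, then C8-C3, then the charges on C5 and C8. The two members are about the same in the share of its change in bond order that C8-C3 has made, the share of its change in bond order that N1-C5 has made, the charge on C8 and the charge on C5, all at the transition state.

Two reacting atoms remain, and I take them one at a time. N1 is the atom that C5 bonds to. The charge on N1 at the transition state of the methyl member, -0.07 e, is more negative than that at the transition state of the 2-pyridyl member, -0.04 e. C3 is the alkyne carbon that carries the hydrogen. The charge on C3 at the transition state of the 2-pyridyl member, -0.21 e, is more positive than that at the transition state of the methyl member, -0.24 e.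

Now the end of the step. The five-membered ring of the product is `COC(=O)[C@@H]1C=C(c2ccccn2)N=N1` in one member and `COC(=O)[C@@H]1C=C(C)N=N1` in the other. The reaction energy in electronic energy between the separate, relaxed molecules of the two sides at ωB97M-V/def2-TZVP//B3LYP-D3(BJ)/def2-SVP in the gas phase for the 2-pyridyl member, -51.8 kcal/mol, is lower than that for the methyl member, -47.9 kcal/mol.

One check remains, and I make it at the level of the geometries. How far does the effect hang on the level? The barrier in electronic energy above the separated molecules at B3LYP-D3(BJ)/def2-SVP in the gas phase for the methyl member, 16.4 kcal/mol, is higher than that for the 2-pyridyl member, 14.2 kcal/mol.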